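Look at what sits on each reacting atom in `CC/[CH:3]=[N+:9](/C)[O-:2].O=[N+]([O-])[C:5]1=[CH:8]CCC1>>CC[C@@H:3]1[N:9](C)[O:2][C@@:5]2([N+](=O)[O-])CCC[C@@H:8]12`. C3 carries an ethyl group and one hydrogen, and it is double-bonded to N9. N9 carries a methyl group and O2, and the formal charges sit on that pair: plus on N9, minus on O2. On the other partner, C5 carries a nitro group and C8 carries one hydrogen. The double bond C8-C5 lies in a five-membered ring. Reading across to the product, C3-C8 and O2-C5 are the two new bonds, and C3-N9 and C8-C5 each drop to a single bond. C5 keeps its nitro group and now bears O2.

The step drawn here, read from left to right, is a 1,3-dipolar cycloaddition of a nitrone to an alkene. The ring that holds the reacting double bond sits under the dipole's middle atom, and the group on that ring's reacting carbon points away from that atom.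

The saddle point and the minima on both sides were optimised at B3LYP-D3(BJ)/def2-SVP in the gas phase, and every other level named here is a single point on those structures. Anyone planning around a number has three plain questions. How high is the barrier at the geometry's own level? What do the other levels give for this saddle point? How many kcal/mol separate each of them from the geometry's own level?

Unless something else is named, barriers are counted from the separated molecules and given in electronic energy, in the gas phase, at B3LYP-D3(BJ)/def2-SVP. The geometry's own level gives a barrier that comes to 5.9 kcal/mol in electronic energy above the separated molecules at B3LYP-D3(BJ)/def2-SVP in the gas phase. The single-point series opens with a barrier that comes to 13.1 kcal/mol in electronic energy above the separated molecules at B3LYP-D3(BJ)/def2-TZVP//B3LYP-D3(BJ)/def2-SVP in the gas phase. Next in the series stands a barrier that comes to 11.0 kcal/mol in electronic energy above the separated molecules at PBE0-D3(BJ)/def2-TZVP//B3LYP-D3(BJ)/def2-SVP in the gas phase. Then comes a barrier that comes to 15.2 kcal/mol in electronic energy above the separated molecules at M06-2X/def2-TZVP//B3LYP-D3(BJ)/def2-SVP in the gas phase. Its counterpart on a different basis set shows a barrier that comes to 9.1 kcal/mol in electronic energy above the separated molecules at M06-2X/6-31G(d)//B3LYP-D3(BJ)/def2-SVP in the gas phase. The series closes with a barrier that comes to 8.0 kcal/mol in electronic energy above the separated molecules at ωB97X-D/def2-SVP//B3LYP-D3(BJ)/def2-SVP in the gas phase.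

Now the whole step, from the two starting molecules to the product. The geometry's own level puts down a reaction energy of -36.0 kcal/mol in electronic energy between the separate, relaxed molecules of the two sides at B3LYP-D3(BJ)/def2-SVP in the gas phase. The single points carry on with a reaction energy of -27.9 kcal/mol in electronic energy between the separate, relaxed molecules of the two sides at B3LYP-D3(BJ)/def2-TZVP//B3LYP-D3(BJ)/def2-SVP in the gas phase and a reaction energy of -36.6 kcal/mol in electronic energy between the separate, relaxed molecules of the two sides at PBE0-D3(BJ)/def2-TZVP//B3LYP-D3(BJ)/def2-SVP in the gas phase. Next stand a reaction energy of -37.9 kcal/mol in electronic energy between the separate, relaxed molecules of the two sides at M06-2X/def2-TZVP//B3LYP-D3(BJ)/def2-SVP in the gas phase and a reaction energy of -45.3 kcal/mol in electronic energy between the separate, relaxed molecules of the two sides at M06-2X/6-31G(d)//B3LYP-D3(BJ)/def2-SVP in the gas phase. The series closes with a reaction energy of -43.4 kcal/mol in electronic energy between the separate, relaxed molecules of the two sides at ωB97X-D/def2-SVP//B3LYP-D3(BJ)/def2-SVP in the gas phase.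

Back to the barrier, with each single point set against the geometry's own level, in the same order. To begin, going from B3LYP-D3(BJ)/def2-SVP to B3LYP-D3(BJ)/def2-TZVP//B3LYP-D3(BJ)/def2-SVP, in electronic energy in the gas phase, raises the barrier, counted from the separated molecules, by 7.2 kcal/mol. Next, going from B3LYP-D3(BJ)/def2-SVP to PBE0-D3(BJ)/def2-TZVP//B3LYP-D3(BJ)/def2-SVP, in electronic energy in the gas phase, raises the barrier, counted from the separated molecules, by 5.1 kcal/mol. In the third case, going from B3LYP-D3(BJ)/def2-SVP to M06-2X/def2-TZVP//B3LYP-D3(BJ)/def2-SVP, in electronic energy in the gas phase, raises the barrier, counted from the separated molecules, by 9.3 kcal/mol. With the different basis set, going from B3LYP-D3(BJ)/def2-SVP to M06-2X/6-31G(d)//B3LYP-D3(BJ)/def2-SVP, in electronic energy in the gas phase, raises the barrier, counted from the separated molecules, by 3.2 kcal/mol. Lastly, going from B3LYP-D3(BJ)/def2-SVP to ωB97X-D/def2-SVP//B3LYP-D3(BJ)/def2-SVP, in electronic energy in the gas phase, raises the barrier, counted from the separated molecules, by 2.1 kcal/mol.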